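`CC(C)C/[N:5]=[C:1](\C)[O:4][C:7](C)=O`

Notes to self, reading the groups off the drawing: N5 carries an isobutyl group through its methylene carbon, C1 carries a methyl group, and C7 carries a methyl group and a carbonyl oxygen. The step as drawn: `CC(C)C/[N:5]=[C:1](\C)[O:4][C:7](C)=O>>CC(C)C[N:5]([C:7](C)=O)[C:1](C)=[O:4]`. The step drawn here, read from left to right, is a Mumm rearrangement.

Left side, `C[C:7](=O)[O:4]/[C:1](C)=[N:5]/CC(C)C`: one open-chain molecule with no ring anywhere. N5 is double-bonded to C1, and C1 also has a single bond to O4. O4 is the bridge between C1 and C7, and C7 with its methyl group and carbonyl oxygen makes up an acetyl group on that oxygen. N5 has two neighbours here, C1 and the methylene carbon. Right side, `C[C:7](=O)[N:5](CC(C)C)[C:1](C)=[O:4]`: an imide, also open-chain, where one nitrogen bears two acetyl groups and the isobutyl group. The new bond is N5-C7, and O4-C7 breaks: C7 passes from O4 to N5. C1-O4 rises to a double bond, which makes O4 the carbonyl oxygen of the acetyl group on C1. C1-N5 drops to a single bond. N5 now has three neighbours, C1, C7 and the methylene carbon, all through single bonds.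

Both levels are run on one set of geometries, from B3LYP-D3(BJ)/def2-SVP; each reaction energy is taken between the reactant and the product, each at its lowest located minimum; the comparison is of electronic energies in the gas phase. The reaction energy of this step is -17.6 kcal/mol at B3LYP-D3(BJ)/def2-SVP, -15.0 kcal/mol at ωB97M-V/def2-TZVP: the reaction energy shifts by +2.6 kcal/mol. Among the 147 steps counted for this class, the same change of level shifts the reaction energy by +2.3 kcal/mol in the median, by +1.5 kcal/mol to +3.1 kcal/mol in eight of ten; this step is among those counted and lies inside that span. For a further step of this class, add 2.3 kcal/mol to its reaction energy at B3LYP-D3(BJ)/def2-SVP to estimate the one at ωB97M-V/def2-TZVP, allowing 0.8 kcal/mol, as far as that span reaches from the median; such a margin covers the move from one level to the other and says nothing of the error left at the second. For this step the rule yields -17.6 kcal/mol plus 2.3 kcal/mol, that is -15.3 kcal/mol, against -15.0 kcal/mol at ωB97M-V/def2-TZVP, a gap of 0.3 kcal/mol, inside the margin.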